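How high is the barrier of the step below, and how far does that number differ from level to level? In the reactant `C/[C:3](=[C:4](\C)[CH:8](C)N)[NH2:5]`, C3 carries a methyl group and the amino group of N5 and stands double-bonded to C4. C4 carries a methyl group and is joined to C8, and C8 carries a methyl group, a second amino group and one hydrogen, H8. The products as drawn are `[H]/[N:5]=[C:3](C)/[C:4](C)=[C:8](\C)N` and `[H][H]`.

Reading from one side to the other, N5-H5 and C8-H8 break and the new bond H8-H5 forms, which releases a hydrogen molecule. C8-C4 rises to a double bond, C4-C3 drops to a single bond, and C3-N5 rises to a double bond. At the saddle point the reacting atoms form a ring of six atoms.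

The saddle point and the minima on both sides were optimised at B3LYP-D3(BJ)/def2-SVP, and every other level here is a single point on those structures. How high does the saddle point stand, what is the reaction energy, and how far do both numbers differ at the other levels? What does the dispersion term do to the barrier?

Barriers are counted from the minimum at the reactant end of the path; unless something else is named they are given in electronic energy, in the gas phase, at B3LYP-D3(BJ)/def2-SVP. On this footing the calculation arrives at a barrier in electronic energy above the minimum at the reactant end of the path at B3LYP-D3(BJ)/def2-SVP in the gas phase that comes to 45.5 kcal/mol. The two ends of the path carry a reaction energy of 19.7 kcal/mol in electronic energy between the minima at the two ends of the path at B3LYP-D3(BJ)/def2-SVP in the gas phase.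

The first of the other levels differs from the geometry's own by the dispersion term alone. This single point yields a barrier in electronic energy above the minimum at the reactant end of the path at B3LYP/def2-SVP//B3LYP-D3(BJ)/def2-SVP in the gas phase that comes to 47.4 kcal/mol. For the ends of the path it yields a reaction energy of 19.5 kcal/mol in electronic energy between the minima at the two ends of the path at B3LYP/def2-SVP//B3LYP-D3(BJ)/def2-SVP in the gas phase. At B3LYP-D3(BJ)/def2-SVP, in electronic energy, the D3(BJ) dispersion term lowers the barrier, counted from the minimum at the reactant end of the path, by 1.9 kcal/mol.

Next comes a single point with another functional and another basis set, and here the computed step has a barrier in electronic energy above the minimum at the reactant end of the path at M06-2X/def2-TZVP//B3LYP-D3(BJ)/def2-SVP in the gas phase that comes to 54.1 kcal/mol. Its ends stand apart by a reaction energy of 22.1 kcal/mol in electronic energy between the minima at the two ends of the path at M06-2X/def2-TZVP//B3LYP-D3(BJ)/def2-SVP in the gas phase. In electronic energy in the gas phase, the change from B3LYP-D3(BJ)/def2-SVP to M06-2X/def2-TZVP//B3LYP-D3(BJ)/def2-SVP raises the barrier, counted from the minimum at the reactant end of the path, by 8.6 kcal/mol.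

The last single point brings a further functional, and there the step shows a barrier in electronic energy above the minimum at the reactant end of the path at ωB97M-V/def2-TZVP//B3LYP-D3(BJ)/def2-SVP in the gas phase that comes to 53.5 kcal/mol. The ends of the path come with a reaction energy of 22.4 kcal/mol in electronic energy between the minima at the two ends of the path at ωB97M-V/def2-TZVP//B3LYP-D3(BJ)/def2-SVP in the gas phase. In electronic energy in the gas phase, the change from B3LYP-D3(BJ)/def2-SVP to ωB97M-V/def2-TZVP//B3LYP-D3(BJ)/def2-SVP raises the barrier, counted from the minimum at the reactant end of the path, by 8.0 kcal/mol.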